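What the forecaster could see were the structures, the bonds that change, the level and the medium; what it could not see was any number of the calculation. The reaction as drawn is `CCC[CH2:9][OH:6].FC(F)(F)[C:4](c1ccoc1)=[O:8]>>CCC[CH:9]=[O:6].FC(F)(F)[C@@H:4](c1ccoc1)[OH:8]`. As drawn, from left to right, this step is an uncatalysed transfer of two hydrogens from an alcohol to a carbonyl group. Partner A is `CCC[CH2:9][OH:6]`, which bears H9, O6, H6 and C9, and partner B is `[O:8]=[C:4](c1ccoc1)C(F)(F)F`, which bears C4 and O8. C9 carries the propyl chain, H9 and the hydroxyl group made of O6 and H6. C4 carries a trifluoromethyl group and a furan ring, and O8 is its carbonyl oxygen. As drawn, H9 moves from C9 to C4 and H6 moves from O6 to O8. Two bonds form, H9-C4 and H6-O8, and two break, H9-C9 and O6-H6. C9-O6 rises to a double bond and C4-O8 drops to a single bond.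

The forecaster reasoned that the transfer of the two hydrogens would meet a real barrier with no metal or acid to polarise the carbonyl group. It expected the trifluoromethyl group to make C4 very electrophilic and eager to accept H9, and it thought this would bring the barrier below that of a plain alkyl ketone. The forecaster judged the passage of H9 between two carbons to be the slow, bond-stretching part, and it expected H9 to sit roughly midway. The passage of H6 between the two oxygens should be more facile and should run ahead, so H6 should stand already close to O8. The forecaster concluded that an exothermic reaction with a late, bond-breaking motion of H9 would have a central transition state.

The calculation takes these points in turn. Here the level is ωB97M-V/def2-TZVP//B3LYP-D3(BJ)/def2-SVP in the gas phase, energies are told in electronic energy and a barrier is measured from the separated molecules, save where something else is named. The path runs in one stage, through a saddle point with a single imaginary frequency of 1446i cm-1. Overall the exchange of hydrogens carries a reaction energy that comes to -2.8 kcal/mol in electronic energy between the separate, relaxed molecules of the two sides at ωB97M-V/def2-TZVP//B3LYP-D3(BJ)/def2-SVP in the gas phase. Among the frontier orbitals of the partners, the gap from the HOMO of partner A to the LUMO of partner B at B3LYP-D3(BJ)/def2-SVP, 5.0 eV, is smaller than the gap from the HOMO of partner B to the LUMO of partner A at B3LYP-D3(BJ)/def2-SVP, 8.6 eV. The bond orders are of Wiberg's kind, in the IAO basis and the charges are IAO charges, at B3LYP-D3(BJ)/def2-SVP. Charge crosses between the two molecules: partner A has given up 0.26 e of charge at the transition state, and partner B has taken up 0.26 e of charge at the transition state.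

How high is the saddle point, and what goes into that height? The 45.5 kcal/mol of electronic energy to distort partner A, the 15.9 kcal/mol of electronic energy to distort partner B and the electronic interaction energy of -44.4 kcal/mol between them add up to the barrier of 17.0 kcal/mol in electronic energy above the separated molecules at B3LYP-D3(BJ)/def2-SVP in the gas phase. The same saddle point carries a 25.3 kcal/mol barrier in electronic energy above the separated molecules at ωB97M-V/def2-TZVP//B3LYP-D3(BJ)/def2-SVP in the gas phase. The blind forecast of 33.0 kcal/mol for the barrier in electronic energy above the separated molecules at ωB97M-V/def2-TZVP//B3LYP-D3(BJ)/def2-SVP in the gas phase proved 7.7 kcal/mol too high.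

Now the geometry, beginning with the hydrogen that travels between carbons. Its path starts from H9-C9 at 1.11 Å at the reactant end of the path and ends at H9-C4 at 1.11 Å at the product end of the path. In the optimised saddle point H9 lies between C9 and C4, with H9-C9 at 1.35 Å at the transition state and H9-C4 at 1.34 Å. The forecast of 1.40 Å for H9-C4 proved 0.06 Å too long, which counts as a hit. The hydrogen that travels between oxygens starts from O6-H6 at 0.97 Å at the reactant end of the path and ends at H6-O8 at 0.98 Å at the product end of the path. At the saddle point H6 lies between O6 and O8, with O6-H6 at 1.16 Å at the transition state and H6-O8 at 1.22 Å. The forecast of 1.20 Å for H6-O8 proved 0.02 Å too short, which counts as a hit.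

Bond orders describe the same four bonds. Of the two bonds that form, the bond order of H6-O8 at the transition state, 0.40, is smaller than that of H9-C4, 0.46. Of the two that break, the bond order of H9-C9 at the transition state, 0.45, and that of O6-H6, 0.47, are about the same. The two carbon-oxygen bonds show a C9-O6 bond order of 1.30 at the transition state and a C4-O8 bond order of 1.29.

How far along the path does the saddle point stand? On average the four forming and breaking bonds stand at 50% of their change in bond order, and the structure has a synchronicity of 0.99 at the transition state. At the transition state, H9-C4, H6-O8, H9-C9 and O6-H6 are about equally far along. The forecaster's guess that H6 would run ahead of H9 does not hold. The blind forecast that the transition state would be central holds: the saddle point is central.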